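`F[C:5](=[CH2:4])[CH:2]=[O:9].CO[C:3](OC)=[CH2:1]>>CO[C:3]1(OC)[CH2:4][C:5](F)=[CH:2][O:9][CH2:1]1`

`Cl[C:5](=[CH2:4])[CH:2]=[O:9].CO[C:3](OC)=[CH2:1]>>CO[C:3]1(OC)[CH2:4][C:5](Cl)=[CH:2][O:9][CH2:1]1`

As drawn, from left to right, either reaction is a hetero-Diels-Alder reaction of a heterodiene with an alkene.

The alkene is the same molecule in the fluoro member and the chloro member, `[CH2:1]=[C:3](OC)OC`: a double bond joins the methylene end C1 to C3, and C3 carries two methoxy groups. Each heterodiene is an unsaturated aldehyde. Its oxygen O9 is double-bonded to C2, C2 is singly bonded to C5, and C5 is double-bonded to the methylene carbon C4. In both reactions, C4-C3 forms and O9-C1 forms. No single bond of the reactants breaks. C2-O9 drops to a single bond, C4-C5 drops to a single bond, C3-C1 drops to a single bond, and C5-C2 rises to a double bond. The one group that is changed is the halogen on C5: a fluorine atom in the fluoro member, a chlorine atom in the chloro member. C5 takes part in neither new bond, and it stands directly beside C4, which takes up the new bond to C3. The fluoro member gives `CO[C:3]1(OC)[CH2:1][O:9][CH:2]=[C:5](F)[CH2:4]1`, and the chloro member gives `CO[C:3]1(OC)[CH2:1][O:9][CH:2]=[C:5](Cl)[CH2:4]1`. Each product is a six-membered ring with one oxygen atom. In that ring, C3 keeps both methoxy groups, and the halogen stays on C5, now double-bonded to C2.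

For either member a barrier is the height above the separated molecules; the energies at both levels rest on the geometries optimised at B3LYP-D3(BJ)/def2-SVP; a gap is called only where it is larger than 1.0 kcal/mol; the barriers are given in electronic energy, in the gas phase. At B3LYP/def2-SVP the barrier is 37.4 kcal/mol for the fluoro member and 36.1 kcal/mol for the chloro member; between the two lies a gap of 1.3 kcal/mol, the chloro member being the lower. The fluoro member comes to a barrier of 29.1 kcal/mol at B3LYP-D3(BJ)/def2-SVP, the chloro member to one of 27.2 kcal/mol; the gap is 1.9 kcal/mol, and the lower barrier is the chloro member's. From B3LYP/def2-SVP to B3LYP-D3(BJ)/def2-SVP the fluoro member's barrier moves by -8.3 kcal/mol and the chloro member's by -8.9 kcal/mol; taken as the chloro member's barrier less the fluoro member's, the gap is -1.3 kcal/mol at B3LYP/def2-SVP and -1.9 kcal/mol at B3LYP-D3(BJ)/def2-SVP, a move of 0.6 kcal/mol. For the 110 pairs counted in this class, which 138 reactions make up, a single barrier moves by a median of 7.3 kcal/mol, the gap of a pair by a median of 0.3 kcal/mol, signs left aside; eight of ten gaps stay within 0.6 kcal/mol; of the 71 pairs whose gap is called at B3LYP/def2-SVP, the order at B3LYP-D3(BJ)/def2-SVP is the same in 64, the reverse in none and too close to call in 7; this pair is among those counted. If a further pair of this class is in question, take the gap at B3LYP/def2-SVP as the estimate of the gap at B3LYP-D3(BJ)/def2-SVP, usually to within 0.6 kcal/mol; against a gap's 0.3 kcal/mol, a barrier's own median move is 7.3 kcal/mol: twice as much or more; these numbers are on the change of level alone, not on how true either level is. This pair's own move of the gap, 0.6 kcal/mol, lies within the 0.6 kcal/mol that covers eight cases of ten; and the order stands: the lower barrier is the chloro member's at B3LYP/def2-SVP and at B3LYP-D3(BJ)/def2-SVP.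

How often such an estimate holds was counted on some computed cases of the class; for further cases it may hold less often.

On the same geometries the more reliable ωB97M-V/def2-TZVP gives barriers of 38.0 kcal/mol for the fluoro member and 35.8 kcal/mol for the chloro member.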